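`CC(C)[C:9]1=[CH:3][C:7](C)(C)[S:6][CH:2]=[CH:8]1`

Start with the drawing, and trust nothing else yet. C7 carries two methyl groups and is bonded to S6 and C3; C9 carries an isopropyl group and stands between C3 and C8; C2, C3 and C8 each hold one hydrogen. What becomes of these atoms? The step as drawn is `CC(C)[C:9]1=[CH:3][C:7](C)(C)[S:6][CH:2]=[CH:8]1>>CC(C)/[C:9]([CH:3]=[C:7](C)C)=[CH:8]/[CH:2]=[S:6]`. The step drawn here, read from left to right, is a six-electron ring opening of a 2H-thiopyran, in which the bond from sulfur to the saturated ring carbon breaks, to an open-chain thiocarbonyl compound with a cis middle double bond. The reactant ring has six atoms, five carbons and S6. S6-C7 breaks. C7-C3, C9-C8 and S6-C2 each rise to a double bond, and C3-C9 and C8-C2 each drop to a single bond.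

The forecaster reasoned that the breaking of S6-C7 and the shift of the double bonds should run in one motion. It argued that no intermediate should appear, and that the path should run in a single stage. The forecaster thought that the two methyl groups on C7 should lower the cost of stretching S6-C7. The forecaster judged the new carbon-sulfur double bond a weak one, so the opening should be uphill in electronic energy. It reasoned that an uphill opening should have a late transition state. The forecaster argued that the weak carbon-sulfur single bond should temper the barrier, but the weak thiocarbonyl group should keep it up.

Each of those claims can be put to the test. For that test, unless the sentence names something else, read every energy as electronic energy at B3LYP-D3(BJ)/def2-SVP in the gas phase and every barrier as measured from the minimum at the reactant end of the path. Further, by bond order is meant the Wiberg bond order in the IAO basis.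

What does S6-C7 measure near the start of the stretch? 3% of the way along the stretch of the path in which the bonds change, the electronic energy at B3LYP-D3(BJ)/def2-SVP in the gas phase lies 6.1 kcal/mol above the minimum at the reactant end of the path; S6-C7 measures 2.01 Å (bond order 0.88).

Where does the transition state lie? The transition state comes at 65% of the stretch of the path in which the bonds change. How far has the bond change come there? The blind forecast that the transition state would be late holds: judged by how far the bond change has come at the transition state, 72% (under 40% early, over 60% late), the transition state is late; the per cent of the stretch says where it lies on the way, which is another measure. And the shape of the path? The blind forecast that the path would run in one stage holds: the path runs in one stage.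

How high is the pass? The calculation arrives at a barrier that comes to 30.3 kcal/mol in electronic energy above the minimum at the reactant end of the path at ωB97M-V/def2-TZVP//B3LYP-D3(BJ)/def2-SVP in the gas phase. Beside it stands a barrier that comes to 22.2 kcal/mol in electronic energy above the minimum at the reactant end of the path at B3LYP-D3(BJ)/def2-SVP in the gas phase. The blind forecast of 31.0 kcal/mol for the barrier in electronic energy above the minimum at the reactant end of the path at B3LYP-D3(BJ)/def2-SVP in the gas phase was 8.8 kcal/mol too high.

What is left of S6-C7 at the far side of the stretch? 99% of the way along the stretch of the path in which the bonds change, the electronic energy at B3LYP-D3(BJ)/def2-SVP in the gas phase lies 20.1 kcal/mol above the minimum at the reactant end of the path; S6-C7 measures 2.93 Å (bond order 0.08).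

From the point at 99% of that stretch the energy has 3.0 kcal/mol yet to fall to the minimum at the product end of the path. The step carries a reaction energy of 17.1 kcal/mol in electronic energy between the minima at the two ends of the path at B3LYP-D3(BJ)/def2-SVP in the gas phase.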